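The bonds that have to be made and broken are read from the labelled atoms of `O[C:5](O)=[CH2:7].O=[CH:3][CH3:4]>>O=[CH:3][CH2:7][C:5](O)(O)[CH3:4]`. Steps of two public data sets, computed anew, with the same pattern of forming, breaking and order-changing bonds between the same elements make up its class. The alkene `O[C:5](O)=[CH2:7]` carries two hydroxyl groups on C5, and its double bond joins C5 to C7, a methylene end with two hydrogens. The aldehyde `O=[CH:3][CH3:4]` is acetaldehyde: its carbonyl carbon C3 bears the oxygen, one hydrogen and the methyl carbon C4, which has three hydrogens of its own. Both reactants are neutral as drawn, and each holds two carbon atoms. Between the two molecules, two bonds form: C5-C4 forms and C7-C3 forms. Within the aldehyde, C4-C3 breaks. Within the alkene, C5-C7 drops to a single bond. All four carbon atoms are therefore reacting atoms, and at the saddle point they make up a ring of four atoms, joined in the sequence C3, C4, C5, C7. The three bonds that form or break all join carbon to carbon. Every oxygen atom keeps its carbon, the carbonyl oxygen on C3 and the two hydroxyl groups on C5, and every hydrogen atom stays on the atom that bears it in the reactants. The product `O=[CH:3][CH2:7][C:5](O)(O)[CH3:4]` is a single neutral molecule with an unbranched chain of four carbons, running C4, C5, C7, C3. In it C5 bears the two hydroxyl groups and the methyl carbon C4, C7 is a methylene linking C5 to C3, and C3 is an aldehyde carbon bonded to C7 in place of C4. On geometries from B3LYP-D3(BJ)/def2-SVP throughout: electronic energies in the gas phase, with barriers from the separated molecules. The barrier of this step: 58.0 kcal/mol at M06-2X/def2-TZVP; 57.5 kcal/mol at ωB97M-V/def2-TZVP; the move, -0.5 kcal/mol. Among the 189 steps of its class computed alike the median move is +0.1 kcal/mol; between -1.0 kcal/mol and +1.5 kcal/mol lie eight of ten: this step lies inside that span. A small median move, +0.1 kcal/mol: what counts on a next step of this class computed alike is the allowance, 1.4 kcal/mol around the barrier at M06-2X/def2-TZVP with the median added: it held in eight of ten or more of these steps. For this step too the sum came within the allowance: 58.1 kcal/mol, 0.6 kcal/mol from its barrier at ωB97M-V/def2-TZVP; with nothing added the two barriers lie 0.5 kcal/mol apart; this step is itself among the 189 steps counted.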